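The bonds to look for in `CC(C)(C)[C@@H:3]1[CH:7]=[CH:5][CH2:2][S:4]1(=O)=O>>CC(C)(C)/[CH:3]=[CH:7]\[CH:5]=[CH2:2].O=[S:4]=O` are C3-S4 and C2-S4, the two links between sulfur and carbon. The step drawn here, read from left to right, is a cheletropic loss of sulfur dioxide from a 3-sulfolene to a diene. The reactant is a five-membered cyclic sulfone with one carbon-carbon double bond in its ring. Both C3-S4 and C2-S4 break, and S4 ends as the sulfur of sulfur dioxide, bonded to its two oxygens and to no carbon. The other product is an open-chain diene, with the four carbons C3, C7, C5 and C2 in one unbranched run. Within that run C3-C7 rises to a double bond, C5-C2 rises to a double bond, and C7-C5 drops to a single bond. Each of these links already stands in the ring, so the step joins no two atoms that were apart. A tert-butyl group stands on C3, and C2 carries hydrogens alone. The reactant is drawn as a single enantiomer, with C3 as its stereocentre. In the diene that stereocentre is gone, and C3-C7 is drawn cis, with the tert-butyl group and C5 on the same side of the double bond. Throughout this class one molecule becomes two; both reaction energies are taken between the separate, relaxed molecules of the two sides, the reactant side's energy being taken off the product side's; the level is B3LYP-D3(BJ)/def2-SVP in the gas phase, for geometries and harmonic frequencies too. The electronic reaction energy of this step, 12.7 kcal/mol, becomes 9.1 kcal/mol with zero-point energy: the correction amounts to -3.6 kcal/mol. The correction is a change in zero-point energy, the energy that every vibration keeps even at absolute zero: one molecule ends as two, so some vibrations have turned into free motion, and the product side holds less zero-point energy. Leaving the class aside and counting all 8,144 computed steps in which one molecule becomes two, none larger than 24 non-hydrogen atoms, -3.8 kcal/mol is the median correction, and from -5.0 kcal/mol to -2.4 kcal/mol lie four in five; where no class is known, take 3.8 kcal/mol off the electronic reaction energy and keep a margin of 1.4 kcal/mol. -3.5 kcal/mol is the median correction of 493 counted steps of this one class; four in five of them lie from -3.8 kcal/mol to -3.2 kcal/mol; this step lies inside that range. For a further step of the class: take 3.5 kcal/mol off its electronic reaction energy to obtain the one with zero-point energy; margin 0.3 kcal/mol (how far that range reaches from its median); both margins are on the correction between the two kinds of energy, neither on the level's own error. For this step the count of molecules alone leads to 8.9 kcal/mol, the calculation to 9.1 kcal/mol: a gap of 0.2 kcal/mol, inside the count's margin of 1.4 kcal/mol. The class's rule, worked likewise: 12.7 kcal/mol less 3.5 kcal/mol gives 9.2 kcal/mol, 0.1 kcal/mol from the computed 9.1 kcal/mol, inside the class's margin of 0.3 kcal/mol; of the two the class's rule lands nearer. B3LYP-D3(BJ)/def2-SVP puts this step's electronic reaction energy too low: on the same geometries ωB97M-V/def2-TZVP gives +20.3 kcal/mol.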